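`O=[C:8]=[CH:1]c1cccs1.COC(=O)OC[CH:4]=[O:5]>>COC(=O)OC[C@@H:4]1[C@H:1](c2cccs2)[C:8](=O)[O:5]1`

`O=[C:8]=[CH:1]F.COC(=O)OC[CH:4]=[O:5]>>COC(=O)OC[C@@H:4]1[C@H:1](F)[C:8](=O)[O:5]1`

Each of the two reactions drawn here, read from left to right, is a [2+2] cycloaddition of a ketene with a carbonyl compound to a beta-lactone.

Both reactions use the same aldehyde partner and the same four reacting atoms. In the aldehyde, the carbonyl carbon C4 carries one hydrogen and is double-bonded to O5, and its methylene neighbour bears a methyl carbonate group through an oxygen atom. The other partner in each reaction is a ketene, in which C8 is double-bonded to C1 on one side and to its own oxygen on the other.

In both reactions, C1-C4 forms and C8-O5 forms. C1-C8 drops to a single bond, and C4-O5 drops to a single bond.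

The one group that differs stands on C1, which also carries one hydrogen. In the 2-thienyl member this group is a five-membered thiophene ring with one sulfur atom, joined to C1 through the ring carbon adjacent to sulfur. In the fluoro member it is a single fluorine atom. Either way, the group sits directly on an atom that gains a bond, and one bond away from C8.

Each product is a four-membered ring made up of C1, C8, O5 and C4. C8 is now the lactone carbonyl carbon, and C4 bears the methylene with its carbonate group. C1 bears its hydrogen and the thiophene ring in the 2-thienyl member, its hydrogen and the fluorine atom in the fluoro member. Both products are drawn with a defined configuration at C1 and at C4.

The numbers compared are electronic energies at B3LYP-D3(BJ)/def2-SVP; a gap is called only where it is larger than 1.0 kcal/mol; the geometries come from the gas phase for both media; both members' barriers are counted from the separated molecules.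

The 2-thienyl member comes to a barrier of 13.6 kcal/mol in the gas phase, the fluoro member to one of 9.7 kcal/mol, a gap of 3.9 kcal/mol with the fluoro member as the lower.

In a conductor-like polarizable continuum model of toluene one finds a barrier of 15.2 kcal/mol for the 2-thienyl member and of 10.6 kcal/mol for the fluoro member; between the two lies a gap of 4.6 kcal/mol, the fluoro member being the lower.

Going from the gas phase to the conductor-like model of toluene, the barrier of the 2-thienyl member moves by +1.6 kcal/mol, that of the fluoro member by +0.9 kcal/mol; the gap between the two, counted as the fluoro member's barrier less the 2-thienyl member's, changes from -3.9 kcal/mol to -4.6 kcal/mol, by 0.7 kcal/mol.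

With 458 pairs of 356 reactions of this class counted, a barrier's move has a median size of 0.5 kcal/mol, a gap's move one of 0.3 kcal/mol, and eight of ten gaps move by no more than 0.7 kcal/mol; the order that is called in the gas phase, in 335 pairs, stands in the conductor-like model of toluene in 318, is turned round in none and is too close to call in 17; the count takes in this pair too.

With a further pair of the class in view, the gap in the gas phase stands for the gap in the conductor-like model of toluene, give or take 0.7 kcal/mol in eight cases of ten; a single barrier moves further, though by less than twice as much: 0.5 kcal/mol in the median against 0.3 kcal/mol; these numbers leave aside how near the continuum model comes to the truth.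

With 0.7 kcal/mol, the move of this pair's gap lies within the allowance of 0.7 kcal/mol; the fluoro member has the lower barrier in the gas phase and in the conductor-like model of toluene alike: the order holds.

How often such an estimate holds was counted on some computed cases of the class; for further cases it may hold less often.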